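The 3-furyl member is drawn as `C/[N+:7]([CH2-:6])=[CH:3]\[C:5](C)=O.C[C:2]#[C:8]c1ccoc1>>C[N:7]1[CH2:6][C:8](c2ccoc2)=[C:2](C)[C@H:3]1[C:5](C)=O`, and the cyanomethyl member as `C/[N+:7]([CH2-:6])=[CH:3]\[C:5](C)=O.C[C:2]#[C:8]CC#N>>C[N:7]1[CH2:6][C:8](CC#N)=[C:2](C)[C@@H:3]1[C:5](C)=O`. Read from left to right, both reactions drawn here are of one class: each is a 1,3-dipolar cycloaddition of an azomethine ylide to an alkyne.

Both members start from the same azomethine ylide, `C/[N+:7]([CH2-:6])=[CH:3]\[C:5](C)=O`. Its reacting core consists of C6, N7 and C3. N7 carries a methyl group and the positive formal charge and is joined to C3 by a double bond. C6 is a methylene end with the negative formal charge. C3 bears one hydrogen and an acetyl group, whose carbonyl carbon is C5. The alkyne partners are `C[C:2]#[C:8]c1ccoc1` for the 3-furyl member and `C[C:2]#[C:8]CC#N` for the cyanomethyl member. In each, a methyl group sits on C2, and C8 is the other end of the triple bond. Two bonds form in both reactions: C3-C2 and C6-C8. Neither reaction breaks a bond as drawn, C2-C8 drops to a double bond, and C3-N7 drops to a single bond. The one group that is changed stands directly on C8, an atom of the new bond C6-C8. In the 3-furyl member it is a furan ring, joined through a ring carbon one atom removed from the ring oxygen. In the cyanomethyl member it is a methylene group carrying a cyano group. The products are `CC(=O)[C@@H]1C(C)=C(c2ccoc2)CN1C` and `CC(=O)[C@H]1C(C)=C(CC#N)CN1C`. Each is a neutral molecule with a five-membered ring that holds one nitrogen atom and one carbon-carbon double bond. The nitrogen bears a methyl group, and the saturated ring carbon beside it bears the acetyl group.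

Every barrier below is an electronic energy in the gas phase; one set of geometries, from B3LYP-D3(BJ)/def2-SVP, serves both levels; at 1.0 kcal/mol or less a gap counts as too close to call; the two barriers have the same kind of zero: the separated molecules. For the 3-furyl member the barrier at M06-2X/def2-TZVP is 8.2 kcal/mol, for the cyanomethyl member it is 5.5 kcal/mol: the cyanomethyl member has the lower barrier, by 2.7 kcal/mol. The 3-furyl member's barrier stands at 7.0 kcal/mol and the cyanomethyl member's at 4.8 kcal/mol at ωB97M-V/def2-TZVP, a gap of 2.2 kcal/mol with the cyanomethyl member as the lower. With the change of level the 3-furyl member's barrier moves by -1.2 kcal/mol and the cyanomethyl member's by -0.7 kcal/mol: the gap (the cyanomethyl member's barrier less the 3-furyl member's) goes from -2.7 kcal/mol to -2.2 kcal/mol and so moves by 0.5 kcal/mol. For the 178 pairs counted in this class, which 177 reactions make up, the sizes of the moves have these medians: 0.8 kcal/mol for a barrier, 0.2 kcal/mol for a gap; for eight of ten gaps the move is 0.3 kcal/mol or less; of the 111 pairs with a called gap at M06-2X/def2-TZVP the order is the same at ωB97M-V/def2-TZVP for 104, the other way round for none and too close to call for 7; this pair is among those counted. For a further pair of this class, the gap at M06-2X/def2-TZVP stands for the gap at ωB97M-V/def2-TZVP, give or take 0.3 kcal/mol in eight cases of ten; a single barrier is another matter: its median move, 0.8 kcal/mol, is at least twice the gap's, 0.2 kcal/mol; these numbers are on the change of level alone, not on how true either level is. This pair's gap moves by 0.5 kcal/mol, beyond the allowance of 0.3 kcal/mol; the order of the two holds, with the cyanomethyl member the lower at M06-2X/def2-TZVP as at ωB97M-V/def2-TZVP.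

How often such an estimate holds was counted on some computed cases of the class; for further cases it may hold less often.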